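How high is the barrier of this step, and what do people mean when they quote "the barrier"?

Start with what the drawing shows: `O=c1o[cH:8][cH:4][cH:9][cH:3]1.CS[C:7]#[C:1]C>>CS[C:7]1=[C:1](C)[C@@H:3]2C(=O)O[C@H:8]1[CH:4]=[CH:9]2`. In the ring, C3 stands next to the carbonyl carbon, and C8 is bonded to the ring oxygen. On the triple bond, C7 carries the methylthio group and C1 carries a methyl group. Two bonds form, C3-C1 and C8-C7.

As drawn, from left to right, this step is a Diels-Alder reaction of a 2-pyrone with an alkyne.

Before any calculation, a forecaster looked at these structures. The forecaster reasoned that the ring oxygen and the carbonyl should draw density out of the diene. It thought that the methylthio group on C7 should donate into the triple bond, which should lower the barrier. The forecaster judged that an alkyne would be a poorer dienophile than an alkene. It thought that the pyrone would have to give up the stabilisation of its ring. For the reaction energy, the forecaster reasoned that turning two pi bonds into two sigma bonds should make the step exothermic. It expected the bridged product and the lost delocalisation to hand part of that back. It expected a downhill step that would stop short of a simple addition of a diene to an alkyne.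

Now for the climb itself. Unless something else is named, an energy here is an electronic energy at ωB97M-V/def2-TZVP on geometries from B3LYP-D3(BJ)/def2-SVP in the gas phase, and a barrier is counted from the separated molecules. The saddle point then stands at a 21.9 kcal/mol barrier in electronic energy above the separated molecules at ωB97M-V/def2-TZVP//B3LYP-D3(BJ)/def2-SVP in the gas phase. The blind forecast of 26.0 kcal/mol for the barrier in electronic energy above the separated molecules at ωB97M-V/def2-TZVP//B3LYP-D3(BJ)/def2-SVP in the gas phase lies 4.1 kcal/mol over the calculated value.

That is one saddle point, and we can quote it in several kinds of energy. With zero-point energy included, the calculation has a 22.9 kcal/mol barrier in electronic energy with zero-point energy above the separated molecules at ωB97M-V/def2-TZVP//B3LYP-D3(BJ)/def2-SVP in the gas phase. The enthalpy comes next, as a 22.3 kcal/mol barrier in enthalpy above the separated molecules at ωB97M-V/def2-TZVP//B3LYP-D3(BJ)/def2-SVP in the gas phase.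

The free energy of activation is the difference in free energy between the saddle point and the starting molecules, and it is the quantity that enters a rate constant.

The harmonic treatment gives a 36.5 kcal/mol barrier in free energy (harmonic, 1 atm) above the separated molecules at ωB97M-V/def2-TZVP//B3LYP-D3(BJ)/def2-SVP in the gas phase. The treatment of the low modes offers a 36.8 kcal/mol barrier in free energy (low modes after Grimme, 1 atm) above the separated molecules at ωB97M-V/def2-TZVP//B3LYP-D3(BJ)/def2-SVP in the gas phase. The other standard state gives a 34.6 kcal/mol barrier in free energy (harmonic, 1 M) above the separated molecules at ωB97M-V/def2-TZVP//B3LYP-D3(BJ)/def2-SVP in the gas phase. With that standard state and the same low modes, the step has a 34.9 kcal/mol barrier in free energy (low modes after Grimme, 1 M) above the separated molecules at ωB97M-V/def2-TZVP//B3LYP-D3(BJ)/def2-SVP in the gas phase.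

Next, keep the geometries and change the method of the energy. With the saddle point and the minima on both sides kept as optimised at B3LYP-D3(BJ)/def2-SVP, the barrier in electronic energy above the separated molecules in the gas phase comes to 17.9 kcal/mol at B3LYP-D3(BJ)/def2-SVP, 27.9 kcal/mol at B3LYP/6-31G(d), 22.6 kcal/mol at M06-2X/def2-TZVP, 23.6 kcal/mol at ωB97X-D/6-311+G(d,p) and 21.9 kcal/mol at ωB97M-V/def2-TZVP. Taken as a shift, going from B3LYP-D3(BJ)/def2-SVP to B3LYP/6-31G(d)//B3LYP-D3(BJ)/def2-SVP, in electronic energy in the gas phase, raises the barrier, counted from the separated molecules, by 10.0 kcal/mol. In the same way, going from B3LYP-D3(BJ)/def2-SVP to M06-2X/def2-TZVP//B3LYP-D3(BJ)/def2-SVP, in electronic energy in the gas phase, raises the barrier, counted from the separated molecules, by 4.7 kcal/mol. The third comparison runs alike: going from B3LYP-D3(BJ)/def2-SVP to ωB97X-D/6-311+G(d,p)//B3LYP-D3(BJ)/def2-SVP, in electronic energy in the gas phase, raises the barrier, counted from the separated molecules, by 5.7 kcal/mol.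

Where does the step lead? The step has a reaction energy in electronic energy between the minima at the two ends of the path at ωB97M-V/def2-TZVP//B3LYP-D3(BJ)/def2-SVP in the gas phase that comes to -31.1 kcal/mol. It also has a reaction energy in electronic energy between the minima at the two ends of the path at B3LYP-D3(BJ)/def2-SVP in the gas phase that comes to -26.6 kcal/mol. Its two sides have a reaction energy in electronic energy between the separate, relaxed molecules of the two sides at ωB97M-V/def2-TZVP//B3LYP-D3(BJ)/def2-SVP in the gas phase that comes to -39.2 kcal/mol. The blind forecast of -22.0 kcal/mol for the reaction energy in electronic energy between the separate, relaxed molecules of the two sides at ωB97M-V/def2-TZVP//B3LYP-D3(BJ)/def2-SVP in the gas phase lies 17.2 kcal/mol over the calculated value.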